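I look at the drawing: `C/[N+:9]([CH2-:6])=[CH:2]\C.CC[C:4]#[C:7]C>>CC[C:4]1=[C:7](C)[CH2:6][N:9](C)[C@H:2]1C`. On seeing it, the forecaster reasoned that the nitrogen species should have a high-lying occupied orbital. The step drawn here, read from left to right, is a 1,3-dipolar cycloaddition of an azomethine ylide to an alkyne. Partner A is `[CH2-:6]/[N+:9](C)=[CH:2]/C`, which bears C2, C6 and N9, and partner B is `C[C:7]#[C:4]CC`, which bears C4 and C7.

I read the atoms before anything else. N9 carries a methyl group and stands between C2 and C6. C2 carries a methyl group. C6 is a bare methylene end. On the alkyne, C7 carries a methyl group and C4 an ethyl group. C2-C4 forms. C6-C7 forms. C2 and C6 are both joined to N9, and C4 is joined to C7, so a ring of five atoms closes. That much I can commit to from the drawing alone.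

Back to the forecaster. It reasoned that the two ends of partner A would need little bending to reach partner B. It expected partner A to react readily even with an alkyne that carries only alkyl groups. From this, the forecaster inferred a definite value for the barrier above the complex. It reasoned that trading a pi bond and a dipole for two new carbon-carbon bonds should release a great deal of energy, and that this should make the transition state early and reactant-like. The forecaster reasoned that the bare methylene end C6 would close in tightly on C7. It expected C2 to stay farther from C4, with a methyl group on one and an ethyl group on the other.

Now I open the calculation and take the geometry of the saddle point. I begin with the bond between the two substituted carbons. The optimised structure has a C2-C4 distance of 2.56 Å at the transition state. The forecast of 2.38 Å for C2-C4 came out 0.18 Å too short. I move across the ring to the other new bond. Here the structure shows a C6-C7 distance of 2.52 Å. The forecast of 2.22 Å for C6-C7 came out 0.30 Å too short. Side by side, C6-C7 at the transition state, 2.52 Å, is shorter than C2-C4, 2.56 Å. I also keep the closed ring in view, with a C2-C4 distance of 1.54 Å at the product end of the path and a C6-C7 distance of 1.52 Å.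

How far have the new bonds come? Distances alone leave me short of an answer, and I need a measure. By bond order is meant the Wiberg bond order in the IAO basis, by charge the IAO charge, at B3LYP-D3(BJ)/def2-SVP. The saddle point carries a C2-C4 bond order of 0.17 at the transition state and a C6-C7 bond order of 0.19. C2-C4 has covered 18% of the way to its product bond order, and C6-C7 has covered 19% of the way to its product bond order. The two forming bonds have made 18% of their change in bond order on average. As for the look of the saddle point, the blind forecast that the transition state would be early holds: the saddle point is early. The path runs in one stage. C6-C7 and C2-C4 are about equally far along at the transition state, with a synchronicity of 0.97 at the transition state.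

I turn to the bonds that the partners bring along. They stand at a C2-N9 bond order of 1.34 at the transition state, a C4-C7 bond order of 2.59 and a C6-N9 bond order of 1.32. Next I follow the electrons between the two molecules. Partner A has given up 0.12 e of charge at the transition state, and partner B has taken up 0.12 e of charge at the transition state.

That settles the structure, and I go on to energies. The setting, unless another is named: electronic energy, M06-2X/def2-TZVP//B3LYP-D3(BJ)/def2-SVP, the gas phase, with a barrier measured from the complex of the two partners. What does the saddle-point shape cost each partner? The electronic distortion energy of partner A at B3LYP-D3(BJ)/def2-SVP in the gas phase, 3.9 kcal/mol, is smaller than that of partner B, 7.0 kcal/mol. For the contact between them, the calculation has an electronic interaction energy of -11.9 kcal/mol between the two distorted partners at the transition state at B3LYP-D3(BJ)/def2-SVP in the gas phase. Over the whole step, the balance comes to a reaction energy of -73.3 kcal/mol at M06-2X/def2-TZVP//B3LYP-D3(BJ)/def2-SVP in the gas phase, in electronic energy, between the minima at the two ends of the path. One question remains: how high is the saddle point? The climb comes out as a 6.0 kcal/mol barrier at M06-2X/def2-TZVP//B3LYP-D3(BJ)/def2-SVP in the gas phase, in electronic energy, above the complex of the two partners. The blind forecast of 12.0 kcal/mol for the barrier in electronic energy above the complex of the two partners at M06-2X/def2-TZVP//B3LYP-D3(BJ)/def2-SVP in the gas phase came out 6.0 kcal/mol too high.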